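What is the barrier of the step `C[S:3]Cc1ccccc1Cl.C[CH:8](C)[Cl:5]>>C[S@+:3](Cc1ccccc1Cl)[CH:8](C)C.[Cl-:5]`, and how does its value depend on the kind of energy quoted and on the point from which it is counted?

S3 carries a methyl group and a benzyl group, and the ring of that benzyl group bears a chlorine on the carbon next to the one holding the methylene. C8 carries two methyl groups, one hydrogen and Cl5. Both reactants are neutral; the products are a cation with its formal positive charge on S3 and a chloride anion. Comparing the two sides, the S3-C8 bond forms and the C8-Cl5 bond breaks. The step drawn here, read from left to right, is a bimolecular alkylation of a sulfide by an alkyl halide to a sulfonium salt.

From the structures alone, the forecaster reasoned that S3 would attack C8 from the side opposite Cl5. The forecaster thought that the two methyl groups on C8 would raise the barrier. It judged chloride to be only a moderate leaving group. The forecaster thought that the ring chlorine would slightly dampen the donor strength of S3. For the energy of the whole step, the forecaster reasoned that the new sulfur-carbon bond would be weaker than the carbon-chlorine bond that is lost. The forecaster expected solvation to offset the two new charges only in part, and it expected the reaction to be uphill.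

Before any energy is named, note that unless something else is named, an energy here is an electronic energy at ωB97M-V/def2-TZVP on geometries from B3LYP-D3(BJ)/ma-def2-SVP (with p functions on hydrogen) in a conductor-like polarizable continuum model of acetonitrile, and a barrier is counted from the separated molecules; the geometries were optimised in that medium too. On that footing the calculation assigns the step a barrier in electronic energy above the separated molecules at ωB97M-V/def2-TZVP//B3LYP-D3(BJ)/ma-def2-SVP (with p functions on hydrogen) in a conductor-like polarizable continuum model of acetonitrile that comes to 24.3 kcal/mol. For the saddle point, the blind forecast of 29.0 kcal/mol for the barrier in electronic energy above the separated molecules at ωB97M-V/def2-TZVP//B3LYP-D3(BJ)/ma-def2-SVP (with p functions on hydrogen) in a conductor-like polarizable continuum model of acetonitrile came out 4.7 kcal/mol too high.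

The bare electronic energy is the first of several kinds of energy for the same saddle point. Zero-point energy is the next kind, with a barrier in electronic energy with zero-point energy above the separated molecules at ωB97M-V/def2-TZVP//B3LYP-D3(BJ)/ma-def2-SVP (with p functions on hydrogen) in a conductor-like polarizable continuum model of acetonitrile that comes to 23.7 kcal/mol. Enthalpy follows, with a barrier in enthalpy above the separated molecules at ωB97M-V/def2-TZVP//B3LYP-D3(BJ)/ma-def2-SVP (with p functions on hydrogen) in a conductor-like polarizable continuum model of acetonitrile that comes to 24.3 kcal/mol. Free energy comes next, as a barrier in free energy (harmonic, 1 atm) above the separated molecules at ωB97M-V/def2-TZVP//B3LYP-D3(BJ)/ma-def2-SVP (with p functions on hydrogen) in a conductor-like polarizable continuum model of acetonitrile that comes to 34.0 kcal/mol. The treatment of the low modes then brings a barrier in free energy (low modes after Grimme, 1 atm) above the separated molecules at ωB97M-V/def2-TZVP//B3LYP-D3(BJ)/ma-def2-SVP (with p functions on hydrogen) in a conductor-like polarizable continuum model of acetonitrile that comes to 35.7 kcal/mol. A standard state names the reference pressure or concentration to which the free energy of each dissolved molecule refers. Changing that reference yields a barrier in free energy (harmonic, 1 M) above the separated molecules at ωB97M-V/def2-TZVP//B3LYP-D3(BJ)/ma-def2-SVP (with p functions on hydrogen) in a conductor-like polarizable continuum model of acetonitrile that comes to 32.1 kcal/mol. With both choices made, the count stands at a barrier in free energy (low modes after Grimme, 1 M) above the separated molecules at ωB97M-V/def2-TZVP//B3LYP-D3(BJ)/ma-def2-SVP (with p functions on hydrogen) in a conductor-like polarizable continuum model of acetonitrile that comes to 33.8 kcal/mol.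

All of these barriers start from the separated molecules. The other starting point is the minimum at the reactant end of the path, the complex of the two partners. From this minimum the calculation finds a barrier in electronic energy above the complex of the two partners at ωB97M-V/def2-TZVP//B3LYP-D3(BJ)/ma-def2-SVP (with p functions on hydrogen) in a conductor-like polarizable continuum model of acetonitrile that comes to 26.9 kcal/mol. The same start in free energy yields a barrier in free energy (harmonic, 1 M) above the complex of the two partners at ωB97M-V/def2-TZVP//B3LYP-D3(BJ)/ma-def2-SVP (with p functions on hydrogen) in a conductor-like polarizable continuum model of acetonitrile that comes to 26.8 kcal/mol. How far apart do the two zeros lie? Counted from the complex of the two partners the barrier in electronic energy at B3LYP-D3(BJ)/ma-def2-SVP (with p functions on hydrogen) in a conductor-like polarizable continuum model of acetonitrile is 4.1 kcal/mol higher than counted from the separated molecules. The depth of the complex is no sharp number here: in a double-zeta basis close partners borrow each other's basis functions, and that lowers both the complex and the transition state by a few kcal/mol against the separated molecules.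

What remains is where the step leads. The path has a reaction energy of -1.6 kcal/mol in electronic energy between the minima at the two ends of the path at ωB97M-V/def2-TZVP//B3LYP-D3(BJ)/ma-def2-SVP (with p functions on hydrogen) in a conductor-like polarizable continuum model of acetonitrile. The geometry method returns a reaction energy of -5.4 kcal/mol in electronic energy between the minima at the two ends of the path at B3LYP-D3(BJ)/ma-def2-SVP (with p functions on hydrogen) in a conductor-like polarizable continuum model of acetonitrile. The separate molecules show a reaction energy of 1.9 kcal/mol in electronic energy between the separate, relaxed molecules of the two sides at ωB97M-V/def2-TZVP//B3LYP-D3(BJ)/ma-def2-SVP (with p functions on hydrogen) in a conductor-like polarizable continuum model of acetonitrile. The blind forecast of 11.0 kcal/mol for the reaction energy in electronic energy between the separate, relaxed molecules of the two sides at ωB97M-V/def2-TZVP//B3LYP-D3(BJ)/ma-def2-SVP (with p functions on hydrogen) in a conductor-like polarizable continuum model of acetonitrile came out 9.1 kcal/mol too high.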